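For the step `c1[c:4](O)[cH:3][cH:6]c(C[C@@H](C(=O)N[C@H](C(O)=O)[C@H]2O[C@H]([C@@H]([C@@H]2O)O)n2ccc([nH]c2=O)=O)N)n1.F[C:5](F)F>>O[C@@H]1[C@@H]([C@H](O[C@H]1n1c(=O)[nH]c(cc1)=O)[C@H](NC(=O)[C@H](CC1=[CH:6][C@H:3]([C:5](F)(F)F)[C:4](C=N1)O)N)C(=O)O)O`, what is the barrier, and how long is C3-C5 at the transition state?

The forecaster thought of the trifluoromethyl radical as highly reactive and electrophilic, with a low-lying singly occupied orbital. As drawn, the step is an addition of a small carbon radical to a carbon of a six-membered aromatic ring. In the substrate the ring holds one nitrogen and carries a hydroxyl group on C4. C3 bears a hydrogen and lies between C4 and C6, and in the product it bears the trifluoromethyl group as well.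

The forecaster reasoned that the ring nitrogen would raise the barrier slightly for such a radical. It argued that the hydroxyl group on C4 would act the opposite way. The forecaster expected this group to donate into the ring and raise the electron density at C3. It also expected the group to stabilise the radical developing at C4. The alkyl side chain should add a small further donation. The forecaster judged that these effects would roughly cancel or tip slightly towards activation. It assumed that the distant peptide and nucleoside portions would have little direct effect. The forecaster concluded that the barrier should be similar to that for benzene.

The forecaster reasoned that the strong new carbon-carbon bond should make the step clearly exothermic. It inferred that the transition state should come early. It expected C3-C5 to be a long contact there, with C3 only beginning to pyramidalise.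

Now to the calculation. A neural network potential named OrbMol v2 yielded the geometries and energies. As for the setting, barriers count from the isolated molecules, in gas-phase electronic energy.

Take the height of the step first. This step has a barrier of 3.0 kcal/mol. The blind forecast of 4.0 kcal/mol for the barrier lies 1.0 kcal/mol over the calculated value. For the overall change, the calculation finds a -24.7 kcal/mol reaction energy, between the isolated, relaxed molecules of both sides. One starting conformer stands behind the barrier.

Next come the geometries. C3-C5 forms in this step, and C3 also has two ring bonds to look at, one to C4 and one to C6. The optimised structures have a C3-C4 length of 1.39 Å at the path's reactant end and C6-C3 at 1.38 Å at the path's reactant end. Set against these are C3-C4 at 1.49 Å at the product end of the path, C6-C3 at 1.50 Å at the end of the path and C3-C5 at 1.53 Å at the product end. Between these two pictures lie C3-C4 at 1.41 Å at the transition state, C6-C3 at 1.41 Å in the transition structure and C3-C5 at 2.20 Å at the transition state. The guess of 2.30 Å for C3-C5 is 0.10 Å longer than the calculated value. The potential stands in for ωB97M-V/def2-TZVPD. A correction fitted to DFT on steps of this kind raised the energy of the separated reactants by four tenths of a kcal/mol.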